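A: Begin with what the forecaster had in hand. It saw the two structures, `C[c:9]1[cH:1][cH:7][c:5](O)[nH]1` going to `C[C@]12C=C[C@@]1(O)N2`, the list of bonds that change, the method and the medium. It saw no energy, no distance and no bond order from the calculation.

B: And what do the drawings say by themselves?

A: The reactant is a five-membered ring with one nitrogen. C9 carries the methyl group and C5 the hydroxy group, and both carbons are joined to the nitrogen. In the product C5-C9 forms. That closes a three-membered ring of C5, C9 and the nitrogen, fused to a four-membered ring of C5, C7, C1 and C9. One double bond is left in the drawing, between C7 and C1.

B: How did the forecaster get from there to a barrier?

A: The forecaster reasoned that the ring would give up its cyclic stabilization and that the product would be costly to build. It expected radical-like character at C5 and C9 on the way. The forecaster thought that the methyl and hydroxy groups should ease the climb somewhat, since they sit on those two carbons. The barrier should still be very high in the forecaster's view.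

B: And the geometry of the saddle point?

A: The forecaster argued that the product should lie high above the reactant, so that the transition state should look like the product. It expected the two carbons to have closed a large part of the gap between them, and it guessed a late transition state.

B: Then the calculation. What holds for the bonds?

A: A word on definitions: bond orders are Wiberg bond orders in the IAO basis and charges are IAO charges, at B3LYP-D3(BJ)/def2-SVP. The calculation gives C5-C9 measuring 1.85 Å at the transition state, against C5-C9 measuring 1.48 Å at the product end of the path. The calculation also gives a bond order of 0.43 for C5-C9 at the transition state, and C5-C9 has made 41% of its change in bond order.

B: What about the other three bonds of the carbon frame?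

A: At the same point the calculation finds a bond order of 1.00 for C5-C7, a bond order of 1.56 for C7-C1 and a bond order of 1.24 for C9-C1. On the course of the path, along the path the bonds change in one stage. The saddle point has a single imaginary frequency of 395i cm-1.

B: Do the two bridgehead carbons differ in charge?

A: The calculation puts a charge of 0.26 e on C5 at the reactant end of the path and a charge of 0.05 e on C9. At the saddle point it finds a charge of 0.43 e on C5 at the transition state and a charge of -0.03 e on C9.

B: Now the energies. By what convention?

A: For the convention, unless something else is named, an energy here is an electronic energy at ωB97M-V/def2-TZVP on geometries from B3LYP-D3(BJ)/def2-SVP in the gas phase, and a barrier is counted from the minimum at the reactant end of the path. The calculation gives a 95.8 kcal/mol barrier in electronic energy above the minimum at the reactant end of the path at ωB97M-V/def2-TZVP//B3LYP-D3(BJ)/def2-SVP in the gas phase.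

B: Does the choice of functional matter for that figure?

A: By the calculation, on this one geometry the barrier in electronic energy above the minimum at the reactant end of the path in the gas phase comes to 98.8 kcal/mol at B3LYP-D3(BJ)/def2-SVP, 96.7 kcal/mol at M06-2X/def2-TZVP and 95.8 kcal/mol at ωB97M-V/def2-TZVP.

B: And where does the product end up?

A: The calculation gives a reaction energy of 73.1 kcal/mol in electronic energy between the minima at the two ends of the path at ωB97M-V/def2-TZVP//B3LYP-D3(BJ)/def2-SVP in the gas phase.

B: Take the guesses one at a time, then. The height?

A: On the height, the blind forecast of 78.0 kcal/mol for the barrier in electronic energy above the minimum at the reactant end of the path at ωB97M-V/def2-TZVP//B3LYP-D3(BJ)/def2-SVP in the gas phase came out 17.8 kcal/mol too low.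

B: The new bond at the saddle point?

A: On that distance, the blind forecast of 1.95 Å for C5-C9 at the transition state came out 0.10 Å too long, which counts as a hit.

B: And the position along the path?

A: On the position, the blind forecast that the transition state would be late does not hold: this is a central transition state.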